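The formyl member: `O=CC/[C:1]([CH2:7]C=O)=[O+:4]/[O-:5]>>O=CC/[C:1](=[CH:7]/C=O)[O:4][OH:5]`. The methyl member: `CC/[C:1]([CH2:7]C)=[O+:4]/[O-:5]>>CC/[C:1](=[CH:7]/C)[O:4][OH:5]`. The two reactions drawn here belong to one class: read from left to right, each is a 1,4-shift of a hydrogen from the syn alkyl group of a carbonyl oxide to its end oxygen.

Both members are built alike at the reacting end: a carbonyl oxide in which C1 is double-bonded to O4, and O4, with a formal positive charge, holds the end oxygen O5, with a formal negative charge. C1 carries two chains, each starting with a methylene carbon, and C7 is the methylene carbon of the chain that hands over H7. The H7-O5 bond forms and the H7-C7 bond breaks. C1-O4 drops to a single bond, and C7-C1 rises to a double bond. The group that is changed sits on C7, an atom of the breaking bond: a formyl group in the formyl member, a methyl group in the methyl member. The other chain on C1 carries the same end group, and none of its bonds is drawn as changing. Each product is an alkene between C7 and C1 with a hydroperoxide on C1: O4 on C1, O5 on O4, the former H7 on O5.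

Every barrier below is an electronic energy at B3LYP-D3(BJ)/def2-SVP; the two barriers have the same kind of zero: the reactant at its lowest located minimum; the geometries come from the gas phase for both media; a gap is called only where it is larger than 1.0 kcal/mol. The barriers in the gas phase are 14.6 kcal/mol for the formyl member and 18.8 kcal/mol for the methyl member: the formyl member has the lower barrier, by 4.2 kcal/mol. The formyl member's barrier stands at 15.3 kcal/mol and the methyl member's at 20.8 kcal/mol in a conductor-like polarizable continuum model of toluene; the formyl member's is the lower by 5.5 kcal/mol. From the gas phase to the conductor-like model of toluene the formyl member's barrier moves by +0.7 kcal/mol and the methyl member's by +2.0 kcal/mol; taken as the methyl member's barrier less the formyl member's, the gap is +4.2 kcal/mol in the gas phase and +5.5 kcal/mol in the conductor-like model of toluene, a move of 1.3 kcal/mol. Over 82 counted pairs, made of 38 reactions of this class, the sizes of the moves have these medians: 1.1 kcal/mol for a barrier, 0.4 kcal/mol for a gap; for eight of ten gaps the move is 1.0 kcal/mol or less; of the 54 pairs whose gap is called in the gas phase, the order in the conductor-like model of toluene is the same in 48, the reverse in none and too close to call in 6; this pair is one of those counted. Where a further pair of the class comes in, the gap in the gas phase stands for the gap in the conductor-like model of toluene, give or take 1.0 kcal/mol in eight cases of ten; a barrier by itself moves by 1.1 kcal/mol in the median, at least twice as far as a gap (0.4 kcal/mol); these numbers leave aside how near the continuum model comes to the truth. Worked on this pair: a move of 1.3 kcal/mol, beyond the allowance of 1.0 kcal/mol; and the order stands: the lower barrier is the formyl member's in the gas phase and in the conductor-like model of toluene.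

How often such an estimate holds was counted on some computed cases of the class; for further cases it may hold less often.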